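Look first at the reaction as drawn, `FC(F)(F)[C:7]([CH:3]=[CH2:5])=[CH2:6].N#C[C:1](C#N)=[CH2:2]>>N#C[C:1]1(C#N)[CH2:5][CH:3]=[C:7](C(F)(F)F)[CH2:6][CH2:2]1`. The diene `[CH2:5]=[CH:3][C:7](=[CH2:6])C(F)(F)F` carries a trifluoromethyl group on C7. C7 gains no new bond, but it stands next to C6, a methylene end that does. The other end of the diene, C5, is joined to C3. The dienophile `[CH2:2]=[C:1](C#N)C#N` has two cyano groups on C1 and a bare methylene at C2. The new bonds are C5-C1 and C6-C2, and they close the six-membered ring of `N#CC1(C#N)CC=C(C(F)(F)F)CC1`. The partner reaction, `C[C:7]([CH:3]=[CH2:5])=[CH2:6].N#C[C:1](C#N)=[CH2:2]>>C[C:7]1=[CH:3][CH2:5][C:1](C#N)(C#N)[CH2:2][CH2:6]1`, differs in one group alone: a methyl group stands on C7 in place of the trifluoromethyl group.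

The forecaster reasoned that a dienophile this short of electrons would meet a lower barrier with a diene richer in electrons. The forecaster argued that the methyl group would feed density into the diene, above all at C5, the carbon that must bond to C1, though it was probably mistaken about which end, since a methyl group on C7 mainly enriches C6. It reasoned that the trifluoromethyl group would drain density from the diene ends and weaken the charge transfer to the dienophile. The forecaster expected the methyl member to have the lower barrier. The forecaster judged that the contrast between the two groups would open a gap between the two barriers, and it guessed a figure for that gap.

Unless something else is named, an energy here is an electronic energy at ωB97M-V/def2-TZVP on geometries from B3LYP-D3(BJ)/def2-SVP in the gas phase and a barrier is counted from the separated molecules. The blind forecast that the methyl member would have the lower barrier holds: the barrier in electronic energy above the separated molecules at ωB97M-V/def2-TZVP//B3LYP-D3(BJ)/def2-SVP in the gas phase for the methyl member, 12.7 kcal/mol, is lower than that for the trifluoromethyl member, 14.7 kcal/mol. Now the gap. The blind forecast of 4.0 kcal/mol for the gap by which the methyl member would lie below the other, both barriers taken in electronic energy above the separated molecules at ωB97M-V/def2-TZVP//B3LYP-D3(BJ)/def2-SVP in the gas phase, came out 2.0 kcal/mol too large, which counts as a hit. In the calculation, the barrier in electronic energy above the separated molecules at ωB97M-V/def2-TZVP//B3LYP-D3(BJ)/def2-SVP in the gas phase of the trifluoromethyl member lies 2.0 kcal/mol above that of the methyl member.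

Next come the transition states of the two members, where the reacting atoms form a ring of six. Bond orders are Wiberg bond orders in the IAO basis, at B3LYP-D3(BJ)/def2-SVP. C6 is the end next to the varied group. The bond to ask about now is C6-C2, set beside C5-C1. C6-C2 is further along than C5-C1 at the transition state of the methyl member, and at the transition state of the trifluoromethyl member, C5-C1 is less advanced than C6-C2. Bond for bond, the two members are about the same in the mean share of their change in bond order that the two forming bonds have made, the share of its change in bond order that C5-C1 has made and the share of its change in bond order that C6-C2 has made, all at the transition state. As for the place on the path, the transition state is early in both members.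

How evenly do the two new bonds form? The synchronicity at the transition state of the trifluoromethyl member, 0.58, is larger than that at the transition state of the methyl member, 0.47. At the end of the step, the reaction energy in electronic energy between the separate, relaxed molecules of the two sides at ωB97M-V/def2-TZVP//B3LYP-D3(BJ)/def2-SVP in the gas phase for the methyl member, -48.8 kcal/mol, and that for the trifluoromethyl member, -49.4 kcal/mol, are about the same. For the level that supplied the geometries, the barrier in electronic energy above the separated molecules at B3LYP-D3(BJ)/def2-SVP in the gas phase for the methyl member, 5.7 kcal/mol, is lower than that for the trifluoromethyl member, 7.0 kcal/mol.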